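How far along its path does the saddle point of `C[CH:2]=[N+:6]=[N-:9].COB(OC)[C:4]#[CH:3]>>COB(OC)[C:4]1=[CH:3][N:9]=[N:6][C@@H:2]1C` lie, and does this step go with its class?

Let us start with the bonds that have to be made, and take them by their labels. Two new bonds form, C2-C4 and N9-C3, and they join the two molecules into one. As drawn, from left to right, this step is a 1,3-dipolar cycloaddition of a diazo compound to an alkyne.

Now go through the partners slowly, reading the structures from the left. The molecule on the left is diazoethane, a chain of three atoms: C2, N6 and N9. C2 is doubly bonded to N6, and N6 is doubly bonded to N9. As drawn, N6 has the formal plus charge and N9 has the formal minus charge. C2, the carbon end of that chain, bears a methyl group and one hydrogen. N9 is the terminal nitrogen and bears no further group.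

The molecule on the right is an alkyne, with its triple bond running between C3 and C4. C3 is the terminal carbon and bears one hydrogen. C4 bears a dimethoxyboryl group: a boron atom with two methoxy groups, attached directly to the alkyne carbon. The reacting atoms therefore carry a methyl group on C2 and a boron on C4, and these are the two carbons that the new bond C2-C4 links.

Now follow the atoms into the product. No bond breaks outright. C2-N6 drops to a single bond. C4-C3 drops to a double bond. N6-N9 is drawn as a double bond on both sides of the arrow. The product has a ring of five atoms, which runs C2, C4, C3, N9, N6 and back to C2, and it carries no formal charge. C2 now has four different neighbours: the methyl group, its hydrogen, N6 and C4. It is drawn as a stereocentre. The dimethoxyboryl group stays on C4, right next to that centre, and C3 keeps its hydrogen. At the saddle point, the reacting atoms form a ring of five atoms.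

A bond's progress is the share made of its change in Wiberg bond order from end to end of the path; the energies, electronic, in the gas phase, at B3LYP-D3(BJ)/def2-SVP, count from the complex of the two partners. 15.7 kcal/mol up to the saddle point, -45.7 kcal/mol from end to end of the path. The saddle point in numbers: C2-C4 2.33 Å (bond order 0.28) and N9-C3 2.15 Å (bond order 0.34). The 233 steps of its class, computed alike, have a median of 27% for how far the two forming bonds have come at the saddle point, and eight of ten lie between 23% and 30%; here it is 29% on the mean: this step lies at the upper edge of that span, within a point of its end. Cut in two at their median reaction energy, -44.0 kcal/mol, these steps part so: the more downhill half has its saddle points at a median of 25%, the other half at 28%: in this class the bonds have come less far at the saddle points of the more downhill steps; this step is of the more downhill half. Three classes, computed alike and ordered by their median reaction energies, each with that median and, behind it, the median of how far the bonds have come at its saddle points: this step's class, 233 steps: -44.0 kcal/mol, 27%; a 1,3-dipolar cycloaddition of a nitrone to an alkene, 415 steps: -20.9 kcal/mol, 39%; a four-electron ring opening of a 1-azetine, 284 steps: -6.2 kcal/mol, 46%. Eight of ten or more of the steps of this step's class keep within 4 points of its median; allow for as much on a next step of the class; less far the more downhill that next step is.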